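In the step `O=CC[S:5][O:3][CH2:9][C:7]#[CH:6]>>O=CC[S@@:5]([CH:6]=[C:7]=[CH2:9])=[O:3]`, which bonds change between which atoms, and how does the barrier of this step stand between two kinds of calculation?

The reactant `[CH:6]#[C:7][CH2:9][O:3][S:5]CC=O` has a methylene on S5, and that methylene carries an aldehyde group. S5 is also singly bonded to O3, and O3 is singly bonded to the methylene carbon C9. C9 carries the alkyne, with C7 as its inner carbon and C6 as its terminal carbon, which bears one hydrogen. The sulfur-oxygen link thus joins two carbon chains, with the aldehyde side on sulfur and the propargylic side on oxygen.

As drawn, from left to right, this step is a [2,3]-sigmatropic rearrangement of a propargylic sulfenate to an allenyl sulfoxide.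

The product is `[CH2:9]=[C:7]=[CH:6][S@@:5](=[O:3])CC=O`. Between the two structures one bond forms and one breaks: C6-S5 forms and C9-O3 breaks. The three-carbon unit of C9, C7 and C6 is therefore held at its opposite end, by C9 to O3 in the reactant and by C6 to S5 in the product. The other three bonds change their order: C7-C9 rises to a double bond, O3-S5 rises to a double bond, and C6-C7 drops from a triple to a double bond. At the saddle point the reacting atoms S5, O3, C9, C7 and C6 form a ring of five atoms. New in the product are the allene, with C9 as its methylene end and C6 as its carbon on sulfur, and the sulfoxide: S5 now bears a doubly bonded O3 and the allenyl carbon C6, and it is drawn with one configuration. The aldehyde group and its methylene stand in both structures as drawn.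

On geometries from B3LYP-D3(BJ)/def2-SVP throughout: electronic energies in the gas phase, with barriers from the reactant at its lowest located minimum. From M06-2X/def2-TZVP to ωB97M-V/def2-TZVP this step's barrier goes from 27.2 kcal/mol to 25.4 kcal/mol: by -1.8 kcal/mol. The 66 steps of its class computed alike show -1.8 kcal/mol in the median for that change, eight of ten between -2.5 kcal/mol and -1.5 kcal/mol: this step lies inside that span. What to allow for on a next step of this class computed alike: 0.7 kcal/mol around the barrier at M06-2X/def2-TZVP with the class's median added, as in eight of ten or more of these steps. On this step itself 27.2 kcal/mol with the median added gives 25.4 kcal/mol, 0.0 kcal/mol from the 25.4 kcal/mol at ωB97M-V/def2-TZVP: within that allowance; with nothing added the two barriers lie 1.8 kcal/mol apart; this step is one of the 66 steps counted.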